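`N#CC/[CH:6]=[CH:7]/[CH2:9][B:5](Cl)Cl>>N#CC[C@H:6]([CH:7]=[CH2:9])[B:5](Cl)Cl`

`N#Cc1cccc(/[CH:6]=[CH:7]/[CH2:9][B:5](Cl)Cl)c1>>N#Cc1cccc([C@H:6]([CH:7]=[CH2:9])[B:5](Cl)Cl)c1`

Taken from left to right as drawn, each of the two reactions is a 1,3-borotropic shift of an allylboron compound.

Both reactions share one reacting framework: the carbon atoms C6, C7 and C9 and the boron atom B5, which carries two chlorine atoms. On the left-hand side of each reaction, B5 is bonded to the methylene carbon C9, and a double bond, drawn trans, joins C7 to C6. On the right-hand side stands an isomer in which B5 is bonded to C6, while C7 and C9 form a terminal vinyl group; C6 is a stereocentre there, drawn as one enantiomer. The right-hand side has the new bond B5-C6, and B5-C9 is lost. C9-C7 rises to a double bond, and C7-C6 drops to a single bond. The one group that is changed is the substituent on C6. In the cyanomethyl member it is a methylene carbon bearing a cyano group. In the 3-cyanophenyl member it is a six-membered aromatic carbon ring whose cyano group stands meta to the ring carbon bonded to C6. On both sides of each reaction, this group is attached directly to C6, an atom whose bonds change, and its cyano group lies further off.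

What is compared throughout is the reaction energy at B3LYP-D3(BJ)/def2-SVP in the gas phase; for both members the reaction energy is taken between the reactant and the product, each at its lowest located minimum, right-hand side less left-hand side; which member has the lower, that is the more negative, reaction energy is said only for differences above 1.0 kcal/mol; neither kind of energy has structures of its own: structures and harmonic frequencies are those of B3LYP-D3(BJ)/def2-SVP; the conditions behind a free energy are an ideal gas at 1 atm for each molecule, and 298.15 K.

Taken in electronic energy, the reaction energy is 1.7 kcal/mol in the cyanomethyl member's case and 6.1 kcal/mol in the 3-cyanophenyl member's, so that the cyanomethyl member lies 4.4 kcal/mol lower.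

In free energy the cyanomethyl member shows a reaction energy of 2.8 kcal/mol, the 3-cyanophenyl member one of 6.4 kcal/mol, so that the cyanomethyl member lies 3.6 kcal/mol lower.

The 3-cyanophenyl member's reaction energy less the cyanomethyl member's equals the energy of an exchange on paper, in which the 3-cyanophenyl member's reaction runs forwards and the cyanomethyl member's backwards.

Between electronic energy and free energy the shifts in reaction energy are +1.1 kcal/mol for the cyanomethyl member, +0.3 kcal/mol for the 3-cyanophenyl member; the difference was +4.4 kcal/mol and becomes +3.6 kcal/mol: a change of 0.8 kcal/mol.

In this class, where 128 pairs of 93 reactions are counted, the median shift of a reaction energy is 0.7 kcal/mol in size, the median change of a difference 1.3 kcal/mol; eight in ten differences change by 2.0 kcal/mol or less; 103 pairs can be ranked in electronic energy, and in free energy the ranking is unchanged in 96, reversed in none and lost, as too close, in 7; this pair was itself counted for the class.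

Looking ahead to the next pair of this class, take the difference as it stands in electronic energy and use that value in free energy: eight pairs out of ten stay within 2.0 kcal/mol; the ranking is kept in 96 of 103 ranked pairs; for a single reaction energy the median shift, 0.7 kcal/mol, is not above the 1.3 kcal/mol by which a difference changes; the counts compare one setting with the other and give no verdict on the harmonic treatment.

In this pair the difference changes by 0.8 kcal/mol, within the rule's 2.0 kcal/mol; the ranking is the same both times: the cyanomethyl member lies lower in electronic energy and in free energy.

How often such an estimate holds was counted on some computed cases of the class; for further cases it may hold less often.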